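Notes for later, starting at the reactant end, with both molecules as drawn: `O=C1CC[N+:4](=[CH2:1])[N-:8]1.CC[C:6](C)=[CH2:3]>>CC[C@:6]1(C)[N:8]2C(=O)CC[N:4]2[CH2:1][CH2:3]1`.

As drawn, from left to right, this step is a 1,3-dipolar cycloaddition of an azomethine imine to an alkene.

Left-hand molecule: a five-membered ring holding N4 and N8 side by side, closed through a carbonyl carbon on N8 and two methylene groups on N4. N4 carries the formal plus charge and a double bond out of the ring to the methylene carbon C1. N8 carries the formal minus charge. Right-hand molecule: a terminal alkene, with C3 as the methylene end and C6 bearing one methyl group and one ethyl group.

Matching the labels across the arrow, two bonds form: C1-C3 and N8-C6. C1-N4 drops to a single bond, and C3-C6 drops to a single bond. N4 and N8 stay bonded to each other, and the carbonyl group stays on N8. C6 ends up holding methyl, ethyl, C3 and N8, and it is drawn as a stereocentre. The product as drawn has two five-membered rings sharing the nitrogen-nitrogen bond. The transition state of this step is endo, with the methyl group on the alkene as the reference group.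

Energies come in now. The convention: unless something else is named, barriers are counted from the complex of the two partners and given in electronic energy, in the gas phase, at B3LYP-D3(BJ)/def2-SVP. For the bonds, the bond orders are of Wiberg's kind, in the IAO basis and the charges are IAO charges.

The pairs to watch are C1 with C3 and N8 with C6. In the calculation, 1% of the way along the stretch of the path in which the bonds change, the electronic energy at B3LYP-D3(BJ)/def2-SVP in the gas phase lies 4.6 kcal/mol above the complex of the two partners; C1-C3 measures 2.75 Å (bond order 0.06), N8-C6 measures 2.74 Å (0.04).

Where does the transition state lie? On the calculation's count, the transition state is reached at 38% of the stretch of the path in which the bonds change.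

How high does the energy stand there? The calculation gives a 12.1 kcal/mol barrier in electronic energy above the complex of the two partners at B3LYP-D3(BJ)/def2-SVP in the gas phase. Beside it stands a 16.1 kcal/mol barrier in electronic energy above the complex of the two partners at ωB97M-V/def2-TZVP//B3LYP-D3(BJ)/def2-SVP in the gas phase.

Is this transition state early or late? Early or late is judged here by the bond orders: on average the two forming bonds have come 33% of their way at the transition state (early under 40%, late over 60%), which makes it early; the place on the way, in per cent of the stretch, is a second measure. The path runs in one stage.

Now the same atoms once more: C1 with C3, N8 with C6. Along the computed path, 38% of the way along the stretch of the path in which the bonds change, the electronic energy at B3LYP-D3(BJ)/def2-SVP in the gas phase lies 12.1 kcal/mol above the complex of the two partners; C1-C3 measures 2.12 Å (bond order 0.42), N8-C6 measures 2.41 Å (0.22).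

By the calculation, at 38% of that stretch the path is not yet at its end: the energy there lies 47.3 kcal/mol above the minimum at the product end of the path. The computed step has a -35.2 kcal/mol reaction energy in electronic energy between the minima at the two ends of the path at B3LYP-D3(BJ)/def2-SVP in the gas phase.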